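`C[C:5]1(C)[S:2][CH:1]=[CH:6][CH:8]=[C:9]1c1ccoc1>>C[C:5](C)=[C:9](c1ccoc1)/[CH:8]=[CH:6]\[CH:1]=[S:2]`

`C[C:5]1(C)[CH:9]=[CH:8][CH:6]=[CH:1][S:2]1>>C[C:5](C)=[CH:9]/[CH:8]=[CH:6]\[CH:1]=[S:2]`

Taken from left to right as drawn, each of the two reactions is a six-electron ring opening of a 2H-thiopyran, in which the bond from sulfur to the saturated ring carbon breaks, to an open-chain thiocarbonyl compound with a cis middle double bond.

The 3-furyl member has a 3-furyl group on C9 where the hydrogen member has a hydrogen, and that one swap is the whole difference between the two drawings. On the left-hand side of each reaction stands a six-membered ring of one sulfur and five carbons, with two methyl groups on its saturated carbon. Read round the ring from sulfur, the atoms are S2, C1, C6, C8, C9 and C5, and the double bonds as drawn are C6-C1 and C9-C8. On the right-hand side the ring is open, and the product is a chain with S2 at one end and C5 at the other. In both members S2-C5 breaks. S2-C1, C8-C6 and C5-C9 each rise to a double bond, and C6-C1 and C9-C8 each drop to a single bond. The group that differs sits directly on C9 on both sides, an atom whose bonds change. On the left-hand side C9 holds it beside a double bond to C8 and a single bond to C5; on the right-hand side, beside a double bond to C5 and a single bond to C8. C9 is next to C5, one end of the bond that breaks, and the other end, S2, lies further off.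

The structures of reactants and products were optimised once, at B3LYP-D3(BJ)/def2-SVP, and both levels use them; for both members the reaction energy is taken between the reactant and the product, each at its lowest located minimum, right-hand side less left-hand side; two reaction energies within 1.0 kcal/mol of each other are too close to call; otherwise the more negative one is named as the lower; gas phase and electronic energy are common to the four reaction energies.

At B3LYP-D3(BJ)/def2-SVP, 15.9 kcal/mol is computed as the reaction energy of the 3-furyl member, 10.9 kcal/mol as that of the hydrogen member; the difference comes to 5.0 kcal/mol, and the lower value belongs to the hydrogen member.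

The reaction energies at B3LYP-D3(BJ)/def2-TZVP are 14.7 kcal/mol (the 3-furyl member) and 10.0 kcal/mol (the hydrogen member): the hydrogen member is lower in reaction energy by 4.7 kcal/mol.

Subtracting the 3-furyl member's reaction energy from the hydrogen member's gives the energy of a formal exchange: the hydrogen member's reaction forwards, the 3-furyl member's backwards.

As the level changes, the 3-furyl member's reaction energy shifts by -1.2 kcal/mol, the hydrogen member's by -0.9 kcal/mol; the difference between the two changes by 0.3 kcal/mol, from -5.0 kcal/mol to -4.7 kcal/mol.

For this class the count runs over 263 pairs, which draw on 242 reactions: the median sizes are 0.6 kcal/mol for the shift of a reaction energy and 0.4 kcal/mol for the change of a difference; in eight pairs out of ten the change stays at 0.7 kcal/mol or less; ranking is possible at B3LYP-D3(BJ)/def2-SVP for 222 pairs: at B3LYP-D3(BJ)/def2-TZVP the ranking comes out the same in 216, opposite in none, too close to call in 6; this pair was itself counted for the class.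

For a pair of the class that was not counted, take the difference as it stands at B3LYP-D3(BJ)/def2-SVP and use that value at B3LYP-D3(BJ)/def2-TZVP: eight pairs out of ten stay within 0.7 kcal/mol; the lower member stays the lower in 216 of 222 pairs that can be ranked; one reaction energy alone shifts by 0.6 kcal/mol in the median, more than the 0.4 kcal/mol of a difference but short of double; the accuracy of either level is not what these counts test.

This pair's own difference changes by 0.3 kcal/mol between the two settings, within the rule's 0.7 kcal/mol; the ranking is the same both times: the hydrogen member lies lower at B3LYP-D3(BJ)/def2-SVP and at B3LYP-D3(BJ)/def2-TZVP.

How often such an estimate holds was counted on some computed cases of the class; for further cases it may hold less often.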